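Notes to self on one small ring closure, starting from the drawing: `COC[C:2]#[N+:9][N-:4]/[CH:1]=[N:3]/C>>COC[c:2]1[n:3](C)[cH:1][n:4][n:9]1`. C2 carries the methoxymethyl group and has a triple bond to N9, which bears the formal plus charge. N4, bonded to N9, bears the formal minus charge. C1 carries a hydrogen and sits between N4 and N3, and N3 carries the methyl group. C2 and N3 are the two ends of this open chain, and C2-N3 is the new bond.

The step drawn here, read from left to right, is a ring closure of an N-imidoyl nitrile imine to a 4H-1,2,4-triazole.

The product `COC[c:2]1[n:9][n:4][cH:1][n:3]1C` has a five-membered ring of two carbons and three nitrogens. In the product as drawn, N4-C1 gains double-bond character, C2-N9 drops from a triple to a double bond and C1-N3 drops to a single bond.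

What is open: how high is the saddle point on the way to that ring? And how far does that one number move when I change the kind of energy, the level or the medium?

The level is ωB97M-V/def2-TZVP//B3LYP-D3(BJ)/def2-SVP in the gas phase and the energies are given in electronic energy, unless something else is named; a barrier is counted from the reactant at its lowest located minimum. On that footing the step has a barrier in electronic energy above the reactant at its lowest located minimum at ωB97M-V/def2-TZVP//B3LYP-D3(BJ)/def2-SVP in the gas phase that comes to 4.3 kcal/mol.

Now walk through the kinds of energy, starting from that bare electronic value. Next comes a barrier in electronic energy with zero-point energy above the reactant at its lowest located minimum at ωB97M-V/def2-TZVP//B3LYP-D3(BJ)/def2-SVP in the gas phase that comes to 3.5 kcal/mol.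

The enthalpy of activation is the difference in enthalpy between the saddle point and the reactant, meaning the electronic energy difference plus the zero-point and thermal terms.

For this step the enthalpy entry is a barrier in enthalpy above the reactant at its lowest located minimum at ωB97M-V/def2-TZVP//B3LYP-D3(BJ)/def2-SVP in the gas phase that comes to 3.2 kcal/mol. Then the free energy enters, and the step has a barrier in free energy (harmonic, 1 atm) above the reactant at its lowest located minimum at ωB97M-V/def2-TZVP//B3LYP-D3(BJ)/def2-SVP in the gas phase that comes to 3.9 kcal/mol. Treating the low modes after Grimme gives a barrier in free energy (low modes after Grimme, 1 atm) above the reactant at its lowest located minimum at ωB97M-V/def2-TZVP//B3LYP-D3(BJ)/def2-SVP in the gas phase that comes to 3.9 kcal/mol. Changing the standard state gives a barrier in free energy (harmonic, 1 M) above the reactant at its lowest located minimum at ωB97M-V/def2-TZVP//B3LYP-D3(BJ)/def2-SVP in the gas phase that comes to 3.9 kcal/mol, and doing both gives a barrier in free energy (low modes after Grimme, 1 M) above the reactant at its lowest located minimum at ωB97M-V/def2-TZVP//B3LYP-D3(BJ)/def2-SVP in the gas phase that comes to 3.9 kcal/mol.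

Now keep the structures and swap the level.

With the saddle point and the minima on both sides kept as optimised at B3LYP-D3(BJ)/def2-SVP, the barrier in electronic energy above the reactant at its lowest located minimum in the gas phase comes to 6.8 kcal/mol at B3LYP-D3(BJ)/def2-SVP, 5.1 kcal/mol at ωB97X-D/6-311+G(d,p), 6.2 kcal/mol at ωB97X-D/def2-SVP, 5.7 kcal/mol at ωB97X-D/def2-TZVP and 4.3 kcal/mol at ωB97M-V/def2-TZVP.

Next, each of the range-separated numbers against the level of the geometry. For the small basis, set against B3LYP-D3(BJ)/def2-SVP, ωB97X-D/def2-SVP//B3LYP-D3(BJ)/def2-SVP moves the barrier, counted from the reactant at its lowest located minimum, by 0.6 kcal/mol, which counts as about the same, both in electronic energy in the gas phase. With the triple-zeta basis, set against B3LYP-D3(BJ)/def2-SVP, ωB97X-D/def2-TZVP//B3LYP-D3(BJ)/def2-SVP lowers the barrier, counted from the reactant at its lowest located minimum, by 1.1 kcal/mol, both in electronic energy in the gas phase. With the diffuse Pople basis, set against B3LYP-D3(BJ)/def2-SVP, ωB97X-D/6-311+G(d,p)//B3LYP-D3(BJ)/def2-SVP lowers the barrier, counted from the reactant at its lowest located minimum, by 1.7 kcal/mol, both in electronic energy in the gas phase.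

The medium comes last, with two continuum models for each of two solvents. Starting with the polarizable continuum, going from the gas phase to a conductor-like polarizable continuum model of acetonitrile at B3LYP-D3(BJ)/def2-SVP, in electronic energy, moves the barrier, counted from the reactant at its lowest located minimum, by 0.8 kcal/mol, which counts as about the same. On the other model, going from the gas phase to the SMD (solvation model based on density) continuum model of acetonitrile at B3LYP-D3(BJ)/def2-SVP, in electronic energy, moves the barrier, counted from the reactant at its lowest located minimum, by 0.7 kcal/mol, which counts as about the same. Changing the solvent, going from the gas phase to a conductor-like polarizable continuum model of toluene at B3LYP-D3(BJ)/def2-SVP, in electronic energy, moves the barrier, counted from the reactant at its lowest located minimum, by 0.4 kcal/mol, which counts as about the same. And with its second model, going from the gas phase to the SMD (solvation model based on density) continuum model of toluene at B3LYP-D3(BJ)/def2-SVP, in electronic energy, moves the barrier, counted from the reactant at its lowest located minimum, by 0.2 kcal/mol, which counts as about the same.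

Where does the step lead, then?

The step has a reaction energy in electronic energy between the minima at the two ends of the path at B3LYP-D3(BJ)/def2-SVP in the gas phase that comes to -50.6 kcal/mol.

It also has a reaction energy in electronic energy between the minima at the two ends of the path at ωB97M-V/def2-TZVP//B3LYP-D3(BJ)/def2-SVP in the gas phase that comes to -59.7 kcal/mol.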